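`COC(=O)[C:7]#[N+:3][N-:2]C.C[N:8]=[C:1]=O`

Let us start with what has to happen, and you can read it off the drawing. Two bonds have to be made, C7-N8 and N2-C1, and none has to break. Here is the reaction with its reacting atoms labelled: `COC(=O)[C:7]#[N+:3][N-:2]C.C[N:8]=[C:1]=O>>COC(=O)[c:7]1[n:3][n:2](C)[c:1](=O)[n:8]1C`. As drawn, from left to right, this step is a 1,3-dipolar cycloaddition of a nitrile imine to an isocyanate.

Take the left-hand molecule atom by atom. C7 carries the ester group and is joined by a triple bond to N3. N3 bears the formal plus charge, and N2, its neighbour, bears the formal minus charge and a methyl group. Now the second molecule. N8 carries a methyl group and is joined by a double bond to C1, and C1 in turn has a double bond to oxygen. So you see which ends meet: C7 is bonded to N8, N2 is bonded to C1, and the chain C7, N3, N2 closes on the pair N8, C1. In the product the ring holds five atoms, C7, N3, N2, C1 and N8, the formal charges are gone, and C1 keeps its oxygen as a carbonyl group. N8-C1 drops to a single bond, and C7-N3 drops to a double bond. Both methyl groups stay where they were, on N2 and N8, and the ester group stays on C7.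

Now we need two conventions. Here the level is B3LYP-D3(BJ)/def2-SVP in the gas phase, energies are told in electronic energy and a barrier is measured from the complex of the two partners, save where something else is named. And by bond order is meant the Wiberg bond order in the IAO basis. With those in hand you can walk the path from the reactant end. The path has a single stage. Keep your eye on C7-N8 and N2-C1: 1% into the stretch of the path in which the bonds change, the electronic energy at B3LYP-D3(BJ)/def2-SVP in the gas phase stands at 13.8 kcal/mol above the complex of the two partners; C7-N8 is 2.55 Å long (bond order 0.05), N2-C1 is 2.49 Å long (0.07).

Where does the transition state lie? The transition state lies at 26% of the stretch of the path in which the bonds change. How far have the bond changes come there? Judged by how far the bond changes have come at the transition state, 18% on average (under 40% early, over 60% late), the transition state is early; the per cent of the stretch says where it lies on the way, which is another measure. How high is the climb to it? The climb comes out as a 17.8 kcal/mol barrier above the complex of the two partners, in electronic energy at B3LYP-D3(BJ)/def2-SVP in the gas phase. Beside it stands a 19.3 kcal/mol barrier above the complex of the two partners, in electronic energy at ωB97M-V/def2-TZVP//B3LYP-D3(BJ)/def2-SVP in the gas phase.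

Now walk on past that saddle point. How do C7-N8 and N2-C1 stand further along? 77% into the stretch of the path in which the bonds change, the electronic energy at B3LYP-D3(BJ)/def2-SVP in the gas phase stands at 26.4 kcal/mol below the complex of the two partners; C7-N8 is 1.64 Å long (bond order 0.92), N2-C1 is 1.74 Å long (0.75). Still, the point at 77% of that stretch is not the path's end: its energy stands 45.0 kcal/mol above the minimum at the product end of the path. The path as a whole carries a reaction energy of -71.4 kcal/mol between the minima at the two ends of the path, in electronic energy at B3LYP-D3(BJ)/def2-SVP in the gas phase.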